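Look at the step on the board: `C[S:8][O:4][C@H:3](C)[C:6]#[C:7]c1ccc(C#N)cc1>>C[S@@:8](=[O:4])[C:7](c1ccc(C#N)cc1)=[C:6]=[CH:3]C`. The forecaster reasoned that a weak sulfur-oxygen single bond and a carbon-oxygen single bond would be traded for a strong sulfinyl bond and a carbon-sulfur bond. Before you weigh that thought, read the drawing with me.

What sits where on the left? S8 carries a methyl group and is bonded to O4, and O4 is bonded to C3. C3 bears a methyl group and a hydrogen and is joined to C6. C6 is triple-bonded to C7, and C7 carries an aryl ring with a cyano group at its para position. And on the right? S8 is now bonded to C7 and double-bonded to O4, while C7, C6 and C3 make up the allene. C3 is a stereocentre on the left, and S8 is one on the right.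

The step drawn here, read from left to right, is a [2,3]-sigmatropic rearrangement of a propargylic sulfenate to an allenyl sulfoxide.

Which bonds change? C7-S8 forms and C3-O4 breaks. C7-C6 drops from a triple to a double bond, C6-C3 rises to a double bond, and O4-S8 rises to a double bond. At the transition state the reacting atoms form a ring of five atoms.

Now back to the forecaster. The forecaster judged the change from alkyne to allene to cost little. The forecaster concluded that the driving force would be large and the step strongly exothermic. The transition state was expected to be early, with the carbon-oxygen bond only moderately stretched and the new carbon-sulfur bond still long.

And the barrier? The forecaster argued that the cyano group would withdraw electron density and make C7 a better acceptor for the sulfur lone pair. The forecaster reasoned that the methyl group on C3 would stabilize the partial cationic character developing there. It reasoned that both effects would lower the barrier. It guessed a number for that barrier and a length for each of the two bonds at the transition state.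

That leaves four items waiting for the calculation: the barrier, the two lengths and the place of the transition state on the path. Take them one at a time.

Before any energy you need the convention: the level is ωB97M-V/def2-TZVP//B3LYP-D3(BJ)/def2-SVP in the gas phase, the energies are given in electronic energy and a barrier is counted from the minimum at the reactant end of the path, unless something else is named. How high is the climb? The calculation gives a barrier of 21.1 kcal/mol above the minimum at the reactant end of the path, in electronic energy at ωB97M-V/def2-TZVP//B3LYP-D3(BJ)/def2-SVP in the gas phase. The blind forecast of 16.0 kcal/mol for the barrier in electronic energy above the minimum at the reactant end of the path at ωB97M-V/def2-TZVP//B3LYP-D3(BJ)/def2-SVP in the gas phase lies 5.1 kcal/mol under the calculated value.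

Now the bond that is being lost. Set C3-O4 measuring 1.44 Å at the reactant end of the path beside C3-O4 measuring 1.89 Å at the transition state. The forecast of 1.95 Å for C3-O4 is 0.06 Å longer than the calculated value and counts as a hit.

What about the new bond? Compare C7-S8 measuring 1.87 Å at the product end of the path with C7-S8 measuring 2.32 Å at the transition state. The forecast of 2.45 Å for C7-S8 is 0.13 Å longer than the calculated value and counts as a hit.

How far has each bond come? Lengths give you no common scale for that, and bond orders do: bond orders are Wiberg bond orders in the IAO basis and charges are IAO charges, at B3LYP-D3(BJ)/def2-SVP. The two bonds that form and break show C7-S8 with a bond order of 0.38 at the transition state and C3-O4 with a bond order of 0.46. Around the rest of the ring you find C6-C3 with a bond order of 1.37, O4-S8 with a bond order of 1.12 and C7-C6 with a bond order of 2.24.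

What do the two ring atoms of the sulfinyl unit carry? For sulfur the calculation has 0.32 e on S8 at the reactant end of the path and 0.68 e on S8 at the transition state. For oxygen it has -0.50 e on O4 at the reactant end of the path and -0.66 e on O4 at the transition state.

Now put the bond orders on a percentage scale. C7-S8 has covered 49% of the way to its product bond order, and C3-O4 has covered 51% of the way to its product bond order. On average the two forming and breaking bonds stand at 50% of their change in bond order. C3-O4 and C7-S8 are about equally far along at the transition state, with a synchronicity of 0.98 at the transition state. The path has a single stage.

Where, then, does the transition state stand on the path? The blind forecast that the transition state would be early does not hold: this is a central transition state.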